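`[Pd+:1](<-[P:6](C(C)(C)C)(C(C)(C)C)C)(<-[OH:2][B-:5]1([c:4]2ccc(F)cc2)OCCO1)[c:3]1c(C#N)c(-c2ccccc2)nc(n1)SCc1[nH]c2ccccc2n1`

Look first at what stays put. On both sides of the step Pd1 holds the pyrimidine ring through C3, with its nitrile, phenyl and sulfur-linked benzimidazole arms, and it holds the phosphine through P6. The hydroxyl oxygen O2 stays bonded to both Pd1 and B5, and the glycol ring stays on B5.

`[Pd+:1](<-[P:6](C(C)(C)C)(C(C)(C)C)C)(<-[OH:2][B-:5]1([c:4]2ccc(F)cc2)OCCO1)[c:3]1c(C#N)c(-c2ccccc2)nc(n1)SCc1[nH]c2ccccc2n1>>[Pd:1](<-[OH:2][B:5]1OCCO1)(<-[P:6](C)(C(C)(C)C)C(C)(C)C)([c:4]1ccc(cc1)F)[c:3]1c(c(-c2ccccc2)nc(SCc2[nH]c3ccccc3n2)n1)C#N`

The drawing shows a transmetalation from a bound boronate. Which phosphine is on the metal? P6 belongs to di-tert-butylmethylphosphine. And where does the fluorophenyl ring sit? At the start C4 is bound to B5 and already reaches the fourth site on Pd1. What changes, then? Pd1-C4 forms and C4-B5 breaks. Energies and geometries were produced by a neural network potential, OrbMol v2.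

The forecaster, given only the drawing, saw a C4-B5 bond already polarised toward a cationic Pd1, a metal made hungrier still by the electron-poor pyrimidine with its nitrile. With C4 already touching the metal in an empty site opposite P6, it judged that little reorganisation was needed, only a shift of the ipso carbon from boron to palladium as the ring tilted. The para fluorine seemed to take a little from the aryl's nucleophilicity, while the glycol ring left boron ready to become trigonal. The strong donor P6 was thought to weaken the hold on whatever stood opposite it, leaving C4 only moderately held at the transition state, and the forecaster settled on a modest barrier. It placed the saddle point early to middle, with the forming bond a little beyond its finished length and the breaking bond only partly stretched. It called the step clearly downhill, as the separated charges collapsed in the gas phase and a strong metal-aryl bond formed, offset by O2 becoming a weak donor from neutral boron and by the aryl sitting opposite the phosphine.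

Now turn to the calculation. How tall is the climb? The measure is gas-phase electronic energy, from the starting minimum. You pay a climb of 8.2 kcal/mol to the saddle point. The path began from one initial conformer. And the forecaster's figure? The guess for the barrier, 10.0 kcal/mol, ended up 1.8 kcal/mol too high. Where does the step end? The end lies 6.4 kcal/mol below the start, which leaves a return barrier of 14.6 kcal/mol. The guess for end minus start, -11.0 kcal/mol, lay 4.6 kcal/mol too low. The potential approximates ωB97M-V/def2-TZVPD.

What does the saddle point look like? At the saddle point C4 stands opposite P6, and O2 opposite C3. The angle P6-Pd1-C4 moves from 178° at the saddle point to 175° after the step. Follow the metal side next. Pd1-C4 runs from 2.31 Å through 2.14 Å at the transition state to 2.04 Å. The guess of 2.20 Å for the forming bond at the saddle point ended up 0.06 Å too long. Then take the boron side. C4-B5 runs from 1.64 Å before the step to 1.98 Å in the transition state. The guess of 1.85 Å for the breaking bond at the saddle point turned out 0.13 Å too short. What happens at the oxygen bridge? B5-O2 is 1.46 Å at the transition state, against 1.57 Å before the step and 1.39 Å after the step. Before the step Pd1-O2 is 2.11 Å, at the saddle point 2.16 Å. How does the ipso carbon lean on its way across? The angle Pd1-C4-B5 is 85° before the step and 76° in the transition structure. Keep the frame of all this in view. Only this step of the coupling was computed, starting from the bound boronate.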